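`COC(=O)C[n:1]1[n:6][c:9](C)[o:2][c:4]1=O>>COC(=O)C[N-:1][N+:6]#[C:9]C.O=[C:4]=[O:2]`

`C[c:9]1[n:6][n:1](C(F)(F)F)[c:4](=O)[o:2]1>>C[C:9]#[N+:6][N-:1]C(F)(F)F.O=[C:4]=[O:2]`

The two reactions drawn here belong to one class: read from left to right, each is a loss of carbon dioxide from a 1,3,4-oxadiazol-2(3H)-one to a nitrile imine.

One thing differs between the two structures: the group on N1. In the (methoxycarbonyl)methyl member, N1 bears a methylene carbon that carries a methyl ester, so that carbon stands between N1 and the ester. In the trifluoromethyl member, N1 bears a carbon with three fluorines on it. Each reactant is a five-membered ring of two nitrogens, one oxygen and two carbons. Going round the ring, N1 is joined to N6, N6 to C9, C9 to O2, O2 to C4, and C4 back to N1. C9 carries a methyl group and C4 a carbonyl oxygen. In both reactions two bonds break, C9-O2 and N1-C4, and none forms. The changed group stands directly on N1, which is one end of a breaking bond. C4 leaves with O2 and its carbonyl oxygen as carbon dioxide, drawn with C4-O2 as a double bond. The other product is an open chain. In it, C9 keeps its methyl group and is drawn with a triple bond to N6, which has a formal positive charge. N1 has a formal negative charge and stays bonded to N6 and to its group.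

The kind of energy and the medium stay the same throughout: electronic energy, in the gas phase; no structure is optimised anew for either level: the geometries are those of B3LYP-D3(BJ)/def2-SVP; either member's barrier starts from the reactant at its lowest located minimum; no lower barrier is named where the two lie within 1.0 kcal/mol.

The (methoxycarbonyl)methyl member comes to a barrier of 53.3 kcal/mol at B3LYP-D3(BJ)/def2-SVP, the trifluoromethyl member to one of 50.2 kcal/mol; between the two lies a gap of 3.1 kcal/mol, the trifluoromethyl member being the lower.

At ωB97M-V/def2-TZVP the calculation gives 57.8 kcal/mol for the (methoxycarbonyl)methyl member and 54.4 kcal/mol for the trifluoromethyl member; the gap is 3.4 kcal/mol, and the lower barrier is the trifluoromethyl member's.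

With the change of level the (methoxycarbonyl)methyl member's barrier moves by +4.5 kcal/mol and the trifluoromethyl member's by +4.2 kcal/mol; with its sign, as the trifluoromethyl member's barrier less the (methoxycarbonyl)methyl member's, the gap reads -3.1 kcal/mol and then -3.4 kcal/mol: a move of 0.3 kcal/mol.

Over 86 counted pairs, made of 41 reactions of this class, a gap moves by 0.1 kcal/mol in the median where a barrier moves by 5.6 kcal/mol (sizes alone), and by 0.8 kcal/mol or less in eight pairs of ten; among the 29 pairs with a called gap at B3LYP-D3(BJ)/def2-SVP the order is the same at ωB97M-V/def2-TZVP for 28, the other way round for none and too close to call for 1; this pair is among those counted.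

As for a further pair of this class, the gap at ωB97M-V/def2-TZVP is usually found within 0.8 kcal/mol of the gap at B3LYP-D3(BJ)/def2-SVP; against a gap's 0.1 kcal/mol, a barrier's own median move is 5.6 kcal/mol: twice as much or more; these numbers leave aside how near either level comes to the truth.

This pair's gap moves by 0.3 kcal/mol, within the allowance of 0.8 kcal/mol; the order of the two holds, with the trifluoromethyl member the lower at B3LYP-D3(BJ)/def2-SVP as at ωB97M-V/def2-TZVP.

How often such an estimate holds was counted on some computed cases of the class; for further cases it may hold less often.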